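Start with what sits on the reacting atoms in `C/[CH:2]=[S+:1]/[O-:6].CC(=O)O[C:9]1=[CH:4]CCCC1>>CC(=O)O[C@:9]12CCCC[C@H:4]1[C@H:2](C)[S:1][O:6]2`. On the left, C2 carries a methyl group and a hydrogen and is bonded to S1, which also bears O6. S1 has the formal positive charge and O6 the negative one. In the other partner, C9 carries the acetate oxygen, and C4, at the far end of the double bond, carries one hydrogen. That double bond lies in a six-membered carbon ring. On the right, a five-membered ring with sulfur and oxygen side by side is fused to the carbon ring. C2-C4 forms and O6-C9 forms, while C4-C9 drops to a single bond and C2-S1 drops to a single bond.

The step drawn here, read from left to right, is a 1,3-dipolar cycloaddition of a sulfine (a thiocarbonyl oxide) to an alkene. The group on the reacting carbon of the ring sits under the dipole's middle atom, and the ring that holds the reacting double bond points away from that atom.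

From the structures alone, the forecaster reasoned that the ester oxygen would feed electrons into the alkene and make C4 electron-rich. It reasoned that C2 would be the electrophilic end of the dipole, with C4 attacking it and O6 closing onto C9. The forecaster judged sulfines to be only moderately reactive dipoles. It expected the methyl group on C2 to add to the barrier. For the energy of the whole step, the forecaster reasoned that two pi bonds are traded for two sigma bonds and that the charge separation of the sulfine is quenched. The forecaster thought the weak sulfur-oxygen single bond in the product ring would give back part of that gain. It expected the step to run downhill all the same.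

Now for numbers: the level is ωB97M-V/def2-TZVP//B3LYP-D3(BJ)/def2-SVP in the gas phase and the energies are given in electronic energy, unless something else is named; a barrier is counted from the separated molecules. How high is the climb? The calculation finds a barrier in electronic energy above the separated molecules at ωB97M-V/def2-TZVP//B3LYP-D3(BJ)/def2-SVP in the gas phase that comes to 19.1 kcal/mol. The blind forecast of 18.0 kcal/mol for the barrier in electronic energy above the separated molecules at ωB97M-V/def2-TZVP//B3LYP-D3(BJ)/def2-SVP in the gas phase lies 1.1 kcal/mol under the calculated value and counts as a hit.

Now keep the structures and change only the method. On the geometries optimised at B3LYP-D3(BJ)/def2-SVP, the saddle point's and those of the minima on both sides, the barrier in electronic energy above the separated molecules in the gas phase comes to 6.7 kcal/mol at B3LYP-D3(BJ)/def2-SVP, 16.8 kcal/mol at B3LYP-D3(BJ)/def2-TZVP, 16.1 kcal/mol at ωB97X-D/6-311+G(d,p) and 19.1 kcal/mol at ωB97M-V/def2-TZVP. Two shifts come straight from that comparison. Set against B3LYP-D3(BJ)/def2-SVP, B3LYP-D3(BJ)/def2-TZVP//B3LYP-D3(BJ)/def2-SVP raises the barrier, counted from the separated molecules, by 10.1 kcal/mol, both in electronic energy in the gas phase. In the same way, set against B3LYP-D3(BJ)/def2-SVP, ωB97X-D/6-311+G(d,p)//B3LYP-D3(BJ)/def2-SVP raises the barrier, counted from the separated molecules, by 9.4 kcal/mol, both in electronic energy in the gas phase.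

That leaves where the step leads. The step carries a -40.7 kcal/mol reaction energy in electronic energy between the minima at the two ends of the path at B3LYP-D3(BJ)/def2-SVP in the gas phase. The path also shows a -36.7 kcal/mol reaction energy in electronic energy between the minima at the two ends of the path at ωB97M-V/def2-TZVP//B3LYP-D3(BJ)/def2-SVP in the gas phase. The two sides have a -42.7 kcal/mol reaction energy in electronic energy between the separate, relaxed molecules of the two sides at ωB97M-V/def2-TZVP//B3LYP-D3(BJ)/def2-SVP in the gas phase. The blind forecast of -29.0 kcal/mol for the reaction energy in electronic energy between the separate, relaxed molecules of the two sides at ωB97M-V/def2-TZVP//B3LYP-D3(BJ)/def2-SVP in the gas phase lies 13.7 kcal/mol over the calculated value.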